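Bonds to make and break, read off the drawn step: `c1cc2c(cc1C#N)[C@@H]([N:7]1CCC(CC1)=O)[C@H](O)C(O2)(C)C.[CH3:1][Cl:3]>>C1C(CC[N+:7](C1)([CH3:1])[C@H]1[C@H](O)C(C)(C)Oc2c1cc(cc2)C#N)=O.[Cl-:3]`. N7-C1 forms and C1-Cl3 breaks. The drawing shows a substitution of halide by a tertiary amine.

In the substrate N7 is a ring nitrogen with three carbon neighbours: two in its own six-membered ring, which also holds a ketone carbonyl, and one in the second ring system, right beside the carbon that bears the hydroxyl group. That ring system also holds an oxygen, a carbon with two methyl groups and a benzene ring with the cyano group. In the chloromethane C1 carries three hydrogens and Cl3. In the products N7 has four carbon neighbours and a formal positive charge, and Cl3 stands alone as chloride with a formal negative charge.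

Questions for this one saddle point. How high is it? Does the number stay put when the kind of energy changes? Does it stay put when the zero of the count changes?

Convention for these notes: barriers count from the separated molecules, as gas-phase electronic energy, if nothing else is said. Behind both geometries and energies stands OrbMol v2, a neural network potential.

For this step the computation returns a barrier that comes to 32.0 kcal/mol above the separated molecules, in electronic energy. The path was traced from a single initial conformer.

Next kind of energy, free energy, with one choice to note. Treating low modes after Grimme means placing each vibration's entropy between that of a harmonic oscillator and that of a free rotor, the softer the vibration the closer to the rotor, while zero-point energy and enthalpy stay harmonic. In free energy (298 K, 1 atm, low modes treated after Grimme), the barrier counted from the separated molecules lies 13.3 kcal/mol higher than in electronic energy. Computed directly, that is a barrier that comes to 45.3 kcal/mol above the isolated molecules, in free energy.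

From where is the barrier counted: the separate molecules, or the minimum that the two partners form with each other? From the two partners' complex the electronic barrier is 7.0 kcal/mol higher than from the separated molecules. The calculation then places the saddle point at a barrier that comes to 39.0 kcal/mol above the partners' complex, in electronic energy. The free-energy counterpart is a barrier that comes to 40.9 kcal/mol above the complex of both partners, in free energy. The potential imitates ωB97M-V/def2-TZVPD.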